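`O=[N+]([O-])c1ccc([C@@H:10]2[CH:8]=[CH:7][CH2:9][CH:4]=[CH:1]2)cc1`

Let me take this bond by bond. One bond has to form: H10-H9. Two bonds have to break: H10-C10 and C9-H9. I write the whole reaction down with its labels, so that I can read every atom off it: `O=[N+]([O-])c1ccc([C@@H:10]2[CH:8]=[CH:7][CH2:9][CH:4]=[CH:1]2)cc1>>O=[N+]([O-])c1ccc(-[c:10]2[cH:8][cH:7][cH:9][cH:4][cH:1]2)cc1.[H][H]`.

Now I read the ring. It has six atoms: C10, C8, C7, C9, C4 and C1. C10 carries H10 and the nitrophenyl group. C9 carries H9 and one further hydrogen, and that further hydrogen stays. C8, C7, C4 and C1 carry one hydrogen each. C8-C7 and C4-C1 are drawn as double bonds. C10-C8, C10-C1, C7-C9 and C9-C4 are drawn as single bonds. From C10 I walk through C8 and C7 and reach C9 in three bonds. Through C1 and C4 I also reach C9 in three bonds. So C10 and C9 are opposite ring atoms, and they share no neighbour. H10 and H9 therefore start on opposite corners of the ring. In the product the six ring bonds are all drawn alike, so those six bonds have to change as well. The nitrophenyl group stays on C10 throughout. That settles what the drawing tells me.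

The step drawn here, read from left to right, is a loss of dihydrogen from a cyclohexa-1,4-diene to an arene.

Now I write down what I want to know. Where on the path does the transition state lie? How high is it? Is one of H10-C10 and C9-H9 further along there? Do those two change together or one after the other? I leave all of these open and walk the path.

I will track the changing bonds by their lengths and bond orders. Charges are IAO charges and bond orders are Wiberg bond orders in the IAO basis. I also need energies. The level is B3LYP-D3(BJ)/def2-SVP in the gas phase and the energies are given in electronic energy, unless something else is named; a barrier is counted from the minimum at the reactant end of the path.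

I start from the reactant end and go straight to the saddle point. The transition state lies at 36% of the stretch of the path in which the bonds change. Next I want the height of that point. The calculation finds a barrier in electronic energy above the minimum at the reactant end of the path at B3LYP-D3(BJ)/def2-SVP in the gas phase that comes to 45.5 kcal/mol. Beside it stands a barrier in electronic energy above the minimum at the reactant end of the path at ωB97M-V/def2-TZVP//B3LYP-D3(BJ)/def2-SVP in the gas phase that comes to 48.9 kcal/mol. I note both and move on.

Now I judge that same point by its bonds. Judged by how far the bond changes have come, the transition state is central. I turn to the two bonds that have to break, still at that point. H10-C10 and C9-H9 are about equally far along at the transition state.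

I go on along the path. I look at H10 and H9, and at the two carbons that hold them in the reactant. 50% into the stretch of the path in which the bonds change, the electronic energy at B3LYP-D3(BJ)/def2-SVP in the gas phase stands at 42.0 kcal/mol above the minimum at the reactant end of the path; H10-H9 is 0.89 Å long (bond order 0.65), H10-C10 is 1.66 Å long (0.25), C9-H9 is 1.63 Å long (0.27).

Now the sequence of the two breaking bonds, which I asked about at the start. Along the path H10-C10 and C9-H9 change together. I check that against the whole stretch, bond by bond. H10-C10 reaches half of its change at 36% of the stretch of the path in which the bonds change, and C9-H9 reaches half of its change at 37% of that stretch. I commit to that and take the shape of the path as a whole. Along the path the bonds change in one stage.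

One more look at the same three bonds, at the last point I will take on this path. 95% into the stretch of the path in which the bonds change, the electronic energy at B3LYP-D3(BJ)/def2-SVP in the gas phase stands at 19.9 kcal/mol above the minimum at the reactant end of the path; H10-H9 is 0.77 Å long (bond order 0.93), H10-C10 is 2.09 Å long (0.05), C9-H9 is 2.06 Å long (0.05). At 95% of that stretch the path is not yet at its end: the energy there lies 26.1 kcal/mol above the minimum at the product end of the path. The computed step has a -6.2 kcal/mol reaction energy in electronic energy between the minima at the two ends of the path at B3LYP-D3(BJ)/def2-SVP in the gas phase.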